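Look at the two molecules as they are drawn, and start with what sits on the reacting atoms. The alcohol is `C[CH2:7]O`. Its carbon C7 carries a methyl group, a hydroxyl group and the hydrogen H7. The partner is `[H]/[N:2]=[CH:4]/[N:6]=[C:1]=C`. Here C1 is the middle carbon of a cumulated unit, doubly bonded to a terminal methylene carbon on one side and to N6 on the other. N6 is singly bonded to C4, and C4 is doubly bonded to N2, which bears one hydrogen of its own. The product is `C=[C:1](/[N:6]=[CH:4]\[NH2:2])[CH:7](C)O`.

Which bonds must change? C7-C1 forms, N2-H7 forms and C7-H7 breaks. In the chain between them, N2-C4 drops to a single bond, C4-N6 rises to a double bond and C1-N6 drops to a single bond. The reacting atoms C7, H7, N2, C4, N6 and C1 make a ring of six at the transition state.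

What would you say from the drawings alone? A forecaster who saw only the structures reasoned that nothing helps the bond from C7 to H7 to open (a mistaken premise, since the hydroxyl group on C7 weakens that bond somewhat), so the barrier should be high. The forecaster pictured H7 leaving like a proton toward a basic nitrogen, so C7-H7 was expected to change before N2-H7. It reasoned that a high barrier with a moderately favourable overall change should put the transition state in the middle of the path. The forecaster thought that one cyclic shift of bonds with no intermediate should mean a path in one stage.

Now walk along the path with me. Two conventions come beforehand: energies are given in electronic energy at B3LYP-D3(BJ)/def2-SVP in the gas phase, unless something else is named, and a barrier is counted from the complex of the two partners. Also, by bond order is meant the Wiberg bond order in the IAO basis, by charge the IAO charge.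

Stop on the climb and look at where H7 stands between C7 and N2, and at the gap from C7 to C1: 26% into the stretch of the path in which the bonds change, the electronic energy at B3LYP-D3(BJ)/def2-SVP in the gas phase stands at 35.3 kcal/mol above the complex of the two partners; C7-C1 is 2.40 Å long (bond order 0.07), N2-H7 is 1.75 Å long (0.08), C7-H7 is 1.09 Å long (0.79).

How high is the top? The path's summit corresponds to a barrier of 47.8 kcal/mol in electronic energy above the complex of the two partners at B3LYP-D3(BJ)/def2-SVP in the gas phase. A single-point energy on the same geometry yields a barrier of 50.2 kcal/mol in electronic energy above the complex of the two partners at ωB97M-V/def2-TZVP//B3LYP-D3(BJ)/def2-SVP in the gas phase. On the height, the blind forecast of 40.0 kcal/mol for the barrier in electronic energy above the complex of the two partners at B3LYP-D3(BJ)/def2-SVP in the gas phase lies 7.8 kcal/mol under the calculated value.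

Where on the path does that summit lie? The blind forecast that the transition state would be central holds: judged by how far the bond changes have come, the transition state is central.

And the hydrogen, which of its two bonds moves when? As to the sequence, the forecast that C7-H7 would change before N2-H7 along the path stays open: the calculation does not settle it.

Is there any pause along the way? Concerning the shape of the path, the forecast that the path would run in one stage holds: the path runs in one stage.

Now go on to the product end. Look again at the same three contacts, and ask yourself which atom owns H7 there: 96% into the stretch of the path in which the bonds change, the electronic energy at B3LYP-D3(BJ)/def2-SVP in the gas phase stands at 14.2 kcal/mol above the complex of the two partners; C7-C1 is 1.98 Å long (bond order 0.78), N2-H7 is 1.01 Å long (0.86), C7-H7 is 2.04 Å long (0.02).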